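The structures in `C[S@:3](=O)[O:4][CH2:1][C:8](CC#N)=[CH2:5]>>C[S:3](=O)([CH2:5][C:8](CC#N)=[CH2:1])=[O:4]` place a methyl group and a doubly bonded oxygen on S3, next to O4, and a cyanomethyl group on C8, the carbon that stands between C1 and C5. The step drawn here, read from left to right, is a [2,3] rearrangement of an allyl sulfinate to an allyl sulfone. On the left stands the allyl sulfinate: S3 is drawn as a stereocentre and is joined through O4 to the methylene carbon C1, C1 is bonded to C8, and C8 carries the terminal methylene C5 through a double bond. On the right stands the allyl sulfone, in which S3 bears two doubly bonded oxygens and C5, has no stereo mark as drawn, and C1 is the terminal methylene. The new bond is C5-S3, between sulfur and the former alkene end. The bond gone is C1-O4, and O4 is left bonded to sulfur alone. O4-S3 rises to a double bond. C8-C1 rises to a double bond, and C5-C8 drops to a single bond. At the transition state the reacting atoms S3, O4, C1, C8 and C5 form a ring of five atoms. All energies are electronic energies in the gas phase; both levels are run on one set of geometries, from B3LYP-D3(BJ)/def2-SVP; each reaction energy is taken between the reactant and the product, each at its lowest located minimum. At B3LYP-D3(BJ)/def2-SVP this step's reaction energy is 4.8 kcal/mol; at ωB97M-V/def2-TZVP it is -10.6 kcal/mol; that is a shift of -15.4 kcal/mol; so the reaction energy changes sign with the level. Within the class, over 98 counted steps, the shift has a median of -14.6 kcal/mol, eight of ten from -15.4 kcal/mol to -13.5 kcal/mol; this step, one of those counted, lies at the lower end of that span. For a further step in this class, take 14.6 kcal/mol off the value at B3LYP-D3(BJ)/def2-SVP, and the result estimates that step's reaction energy at ωB97M-V/def2-TZVP, give or take 1.1 kcal/mol (how far that span reaches from its median); what the margin covers is the shift's spread among the counted steps, not the error of either level. Applied to this step, the rule turns 4.8 kcal/mol into -9.8 kcal/mol (less 14.6 kcal/mol); the calculation at ωB97M-V/def2-TZVP has -10.6 kcal/mol; the difference, 0.8 kcal/mol, is inside the margin; without the median shift the two values lie 15.4 kcal/mol apart.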